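Note to self, bonds to make and break, straight from the drawing: `C/[N:5]=[C:3](\c1ccc(C2OCCO2)cc1)[N:7]=[N+:1]=[N-:6]>>C[n:5]1[c:3](-c2ccc(C3OCCO3)cc2)[n:7][n:1][n:6]1`. N5-N6 forms, and it is the one new bond; no bond breaks outright. Three more connections matter: C3-N7, N5-C3 and N1-N6 are present on both sides of the drawing. By bond order is meant the Wiberg bond order in the IAO basis, by charge the IAO charge.

Now the left side, atom by atom. N5 carries the methyl group and is double bonded to C3. C3 also carries the aryl ring and is single bonded to N7. The para position of that aryl ring holds a five-membered acetal ring, and none of its atoms bears a label. From N7 the chain runs through N1 to N6, drawn with two double bonds, a formal plus on N1 and a formal minus on N6. N6 is the far end of that chain.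

On the right side, N6 is bonded to N5, and the ring closes through N5, C3, N7, N1 and N6. The formal charges are gone there. The new ring as drawn has five members, four nitrogens and one carbon. The methyl group stays on N5 and the aryl ring stays on C3.

As drawn, from left to right, this step is an azide-tetrazole ring closure.

The drawing leaves two things open: what the closure costs in energy, and where on the path the transition state sits. The two atoms to keep in view are N5 and N6. Unless something else is named, an energy here is an electronic energy at B3LYP-D3(BJ)/def2-SVP in the gas phase, and a barrier is counted from the minimum at the reactant end of the path.

Start with N5-N6: at 1% of the stretch of the path in which the bonds change the electronic energy at B3LYP-D3(BJ)/def2-SVP in the gas phase is 9.8 kcal/mol above the minimum at the reactant end of the path, with N5-N6 at 2.52 Å (bond order 0.11).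

How high is the barrier? The calculation finds a barrier of 13.0 kcal/mol in electronic energy above the minimum at the reactant end of the path at B3LYP-D3(BJ)/def2-SVP in the gas phase, and beside it stands a barrier of 13.8 kcal/mol in electronic energy above the minimum at the reactant end of the path at ωB97M-V/def2-TZVP//B3LYP-D3(BJ)/def2-SVP in the gas phase.

Where does the transition state lie? The transition state lies at 32% of the stretch of the path in which the bonds change. Judged by how far the bond changes have come, the transition state is early.

In how many stages does the path run? The path runs in one stage.

Back to N5-N6: at 50% of the stretch of the path in which the bonds change the electronic energy at B3LYP-D3(BJ)/def2-SVP in the gas phase is 11.2 kcal/mol above the minimum at the reactant end of the path, with N5-N6 at 1.99 Å (bond order 0.53).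

At 50% of that stretch the path is not yet at its end: the energy there lies 29.4 kcal/mol above the minimum at the product end of the path. Over the whole path the calculation has a reaction energy in electronic energy between the minima at the two ends of the path at B3LYP-D3(BJ)/def2-SVP in the gas phase that comes to -18.2 kcal/mol.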